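In `C[C:1]([CH3:8])=[C:5](C)[CH-:3][N+:6]#[C:2]C1CCC1>>C[C:1](=[CH2:8])/[C:5](C)=[CH:3]\[N:6]=[CH:2]\C1CCC1`, the bond H8-C2 has to form and the bond H8-C8 has to break. H8 starts on C8, a methyl carbon attached to C1, and ends on C2, the carbon at the far end of the triple bond to N6.

As drawn, from left to right, this step is a [1,6] shift of hydrogen from a methyl group, cis to the dipole on the far carbon of the vinyl group, to the nitrile carbon of a C-vinyl nitrile ylide, giving a 2-azatriene.

What else has to change between the two drawings? The carbon chain rearranges its bonds: C8-C1 rises to a double bond, C1-C5 drops to a single bond and C5-C3 rises to a double bond. The triple bond between N6 and C2 becomes a double bond. The negative charge drawn on C3 and the positive charge drawn on N6 are both gone from the product, which carries no formal charge.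

That leaves three open questions. How high is the saddle point between these two structures? Where does the count of that height start? What becomes of the number when the level of theory changes?

Take the height. Unless something else is named, barriers are counted from the reactant at its lowest located minimum and given in electronic energy, in the gas phase, at ωB97M-V/def2-TZVP//B3LYP-D3(BJ)/def2-SVP. In the calculation, H8 passes from C8 to C2 over a barrier of 15.2 kcal/mol above the reactant at its lowest located minimum, in electronic energy at ωB97M-V/def2-TZVP//B3LYP-D3(BJ)/def2-SVP in the gas phase.

Now the starting point. The path traced down from the saddle point ends in a minimum on the reactant side, and that minimum is a starting point of its own. For the same saddle point, the count from there comes to a barrier of 14.0 kcal/mol above the minimum at the reactant end of the path, in electronic energy at ωB97M-V/def2-TZVP//B3LYP-D3(BJ)/def2-SVP in the gas phase.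

Next, the level of theory, with the structures left untouched. Keeping the structures of the saddle point and of the minima on both sides as B3LYP-D3(BJ)/def2-SVP gave them, the barrier in electronic energy above the reactant at its lowest located minimum in the gas phase is 12.7 kcal/mol at B3LYP-D3(BJ)/def2-SVP, 14.6 kcal/mol at B3LYP/6-31G(d), 15.6 kcal/mol at M06-2X/6-311+G(d,p), 12.9 kcal/mol at ωB97X-D/def2-SVP and 15.2 kcal/mol at ωB97M-V/def2-TZVP.

Each of the other levels can also be set beside the level that supplied the geometries, one pairing at a time. First, with B3LYP-D3(BJ)/def2-SVP as the reference, B3LYP/6-31G(d)//B3LYP-D3(BJ)/def2-SVP gives a barrier, counted from the reactant at its lowest located minimum, that is 1.9 kcal/mol higher, in electronic energy in the gas phase. Next, with B3LYP-D3(BJ)/def2-SVP as the reference, M06-2X/6-311+G(d,p)//B3LYP-D3(BJ)/def2-SVP gives a barrier, counted from the reactant at its lowest located minimum, that is 2.9 kcal/mol higher, in electronic energy in the gas phase. Then, with B3LYP-D3(BJ)/def2-SVP as the reference, ωB97X-D/def2-SVP//B3LYP-D3(BJ)/def2-SVP moves the barrier, counted from the reactant at its lowest located minimum, by no more than 0.2 kcal/mol, in electronic energy in the gas phase: the two values count as about the same.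

Where does the step lead, once the hydrogen has arrived on its new carbon? The step has a -25.6 kcal/mol reaction energy between the minima at the two ends of the path, in electronic energy at ωB97M-V/def2-TZVP//B3LYP-D3(BJ)/def2-SVP in the gas phase. The step also shows a -19.6 kcal/mol reaction energy between the minima at the two ends of the path, in electronic energy at B3LYP-D3(BJ)/def2-SVP in the gas phase.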